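`O=[C:7]1[CH:9]=[C:8](Cl)[C@H:5]1c1ccncc1>>O=[C:7]=[CH:9]/[C:8](Cl)=[CH:5]/c1ccncc1`

`O=[C:7]1[CH:9]=[C:8](Cl)[C@@H:5]1Oc1ccccc1>>O=[C:7]=[CH:9]/[C:8](Cl)=[CH:5]/Oc1ccccc1`

The pair shown is made of two reactions of a single class: from left to right as drawn, an electrocyclic ring opening of a cyclobutenone to a vinylketene each time.

The 4-pyridyl member and the phenoxy member both start from the same kind of molecule, a cyclobutenone: a four-membered ring carrying a ketone oxygen and a chlorine. Reading round the ring on the left-hand side, C7 is the carbonyl carbon, C9 bears a hydrogen and is double-bonded to C8, C8 holds the chlorine, and C5 links back to C7 and bears a hydrogen and the group that varies. On the right-hand side of both reactions stands an open chain, a vinylketene, with its carbons in the row C7, C9, C8, C5. The bond changes are the same in both. C7-C5 breaks, so the ring is gone. C7-C9 rises to a double bond, C8-C5 rises to a double bond, and C9-C8 drops to a single bond. One group separates the two reactions. The 4-pyridyl member has a pyridine ring joined through one of its carbons straight to C5, and the phenoxy member has a phenyl ring joined through an oxygen to C5. On both sides that group sits on C5, an atom whose bonds change: a ring carbon on the left-hand side, the end of a new double bond on the right-hand side.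

Gas phase and electronic energy are common to the four reaction energies; two reaction energies within 1.0 kcal/mol of each other are too close to call; otherwise the more negative one is named as the lower; right-hand side less left-hand side, taken between the reactant and the product, each at its lowest located minimum: that is either member's reaction energy; at neither level is a structure relaxed again: reactants and products stand as optimised at B3LYP-D3(BJ)/def2-SVP.

The reaction energies at M06-2X/def2-TZVP are -4.5 kcal/mol (the 4-pyridyl member) and -3.3 kcal/mol (the phenoxy member), so that the 4-pyridyl member lies 1.2 kcal/mol lower.

The 4-pyridyl member's reaction energy at ωB97M-V/def2-TZVP amounts to -1.6 kcal/mol, the phenoxy member's to -0.8 kcal/mol; with a difference of 0.8 kcal/mol no lower member is named.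

Subtracting the 4-pyridyl member's reaction energy from the phenoxy member's gives the energy of a formal exchange: the phenoxy member's reaction forwards, the 4-pyridyl member's backwards.

Between M06-2X/def2-TZVP and ωB97M-V/def2-TZVP the shifts in reaction energy are +2.9 kcal/mol for the 4-pyridyl member, +2.5 kcal/mol for the phenoxy member; the difference was +1.2 kcal/mol and becomes +0.8 kcal/mol: a change of 0.4 kcal/mol.

From 307 reactions of this class 350 pairs were formed and counted: signs aside, the median is 2.4 kcal/mol for a reaction energy's shift and 0.3 kcal/mol for a difference's change, and 0.6 kcal/mol bounds the change in eight pairs out of ten; ranking is possible at M06-2X/def2-TZVP for 247 pairs: at ωB97M-V/def2-TZVP the ranking comes out the same in 229, opposite in none, too close to call in 18; this pair is part of that count.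

On a further pair from this class, the difference at M06-2X/def2-TZVP is kept as the estimate at ωB97M-V/def2-TZVP, with 0.6 kcal/mol either way covering eight cases out of ten; the ranking is kept in 229 of 247 ranked pairs; single reaction energies are shifted at least twice as much, 2.4 kcal/mol against 0.3 kcal/mol in the median; whether either level is right in itself, these counts do not say.

This pair: a change of 0.4 kcal/mol in the difference, within the 0.6 kcal/mol that covers eight pairs in ten; at M06-2X/def2-TZVP the lower reaction energy belongs to the 4-pyridyl member; at ωB97M-V/def2-TZVP the call is too close.

How often such an estimate holds was counted on some computed cases of the class; for further cases it may hold less often.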